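Take `O=[C:1]=[C:2](Cl)Cl.CC(C)(C)C[C:9]#[CH:6]>>CC(C)(C)C[C:9]1=[CH:6][C:2](Cl)(Cl)[C:1]1=O`: two new bonds have to be made, C2-C6 and C1-C9, and no bond has to be broken outright. C2-C1, double in the ketene, drops to a single bond, and C9-C6, triple in the alkyne, drops to a double bond. As drawn, from left to right, this step is a [2+2] cycloaddition of a ketene with an alkyne to a cyclobutenone.

Now read the atoms one by one. C1 keeps its oxygen and C2 keeps both chlorines. C6 keeps its hydrogen, and C9 keeps the side chain that ends in a tert-butyl group. C1, C2, C6 and C9 then close a ring of four carbons in the product.

As a synthetic chemist I want two things from a calculation on this step. How high is the climb to the saddle point? And how far does that figure differ from one level of theory to the next?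

The saddle point and the minima on both sides were optimised at B3LYP-D3(BJ)/def2-SVP, and every other level here is a single point on those structures. For the energies, the setting, unless another is named: electronic energy, B3LYP-D3(BJ)/def2-SVP, the gas phase, with a barrier measured from the separated molecules. The level of the geometry itself gives the step a barrier of 12.5 kcal/mol at B3LYP-D3(BJ)/def2-SVP in the gas phase, in electronic energy, above the separated molecules. From end to end, the step comes out with a -58.0 kcal/mol reaction energy at B3LYP-D3(BJ)/def2-SVP in the gas phase, in electronic energy, between the separate, relaxed molecules of the two sides.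

With the basis set swapped and everything else left alone, the calculation shows a barrier of 15.2 kcal/mol at B3LYP-D3(BJ)/def2-TZVP//B3LYP-D3(BJ)/def2-SVP in the gas phase, in electronic energy, above the separated molecules. In electronic energy in the gas phase, the change from B3LYP-D3(BJ)/def2-SVP to B3LYP-D3(BJ)/def2-TZVP//B3LYP-D3(BJ)/def2-SVP raises the barrier, counted from the separated molecules, by 2.7 kcal/mol. For the whole step, the same single point has a -51.0 kcal/mol reaction energy at B3LYP-D3(BJ)/def2-TZVP//B3LYP-D3(BJ)/def2-SVP in the gas phase, in electronic energy, between the separate, relaxed molecules of the two sides.

With that basis set kept and another functional brought in, the saddle point on the same structures stands at a barrier of 19.1 kcal/mol at ωB97X-D/def2-TZVP//B3LYP-D3(BJ)/def2-SVP in the gas phase, in electronic energy, above the separated molecules. The product side comes with a -55.9 kcal/mol reaction energy at ωB97X-D/def2-TZVP//B3LYP-D3(BJ)/def2-SVP in the gas phase, in electronic energy, between the separate, relaxed molecules of the two sides. In electronic energy in the gas phase, the change from B3LYP-D3(BJ)/def2-SVP to ωB97X-D/def2-TZVP//B3LYP-D3(BJ)/def2-SVP raises the barrier, counted from the separated molecules, by 6.6 kcal/mol.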